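`[Pd+:1](<-[OH:3][B-:6](O)(O)[c:2]1ccc(cc1)F)([c:5]1c(C)cc(cc1)OCc1nc(nc(n1)N1CCN(CC1)C)N)<-[P:4](C(C)(C)C)(C(C)(C)C)C(C)(C)C`

Begin with what stays the same on both sides of the step. Pd1 keeps P4, and it keeps C5, the ring carbon of an aryl group with a methyl group beside it and an ether arm leading out to a triazine ring, which holds an amino group and a methylpiperazine. Now look at the whole step: `[Pd+:1](<-[OH:3][B-:6](O)(O)[c:2]1ccc(cc1)F)([c:5]1c(C)cc(cc1)OCc1nc(nc(n1)N1CCN(CC1)C)N)<-[P:4](C(C)(C)C)(C(C)(C)C)C(C)(C)C>>[Pd:1]([c:5]1c(C)cc(OCc2nc(N)nc(N3CCN(C)CC3)n2)cc1)([c:2]1ccc(F)cc1)(<-[P:4](C(C)(C)C)(C(C)(C)C)C(C)(C)C)<-[OH:3][B:6](O)O`. What happens here is the transmetalation of an aryl boronate to palladium. P4 belongs to tri-tert-butylphosphine. Both geometries and energies stem from OrbMol v2, a neural network potential.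

On B6 you read hydroxyl groups and a fluorophenyl ring, and one hydroxyl oxygen, O3, gives both its electrons to Pd1. Which group moves? The fluorophenyl ring, carried by C2. The bond Pd1-C2 is completed, and C2-B6 is lost. Where does that ring begin its trip? At the start C2 is bound to B6 and already reaches the fourth site on Pd1.

The drawing leaves the path open, so ask it some questions. How far has the ring travelled at the transition state? At the transition state Pd1-C2 reads 2.15 Å; it is 2.39 Å in the first minimum and 2.03 Å in the second minimum. And how firmly does boron still hold it? In the first minimum C2-B6 is 1.65 Å, at the transition state 1.97 Å. What happens to the oxygens on boron? At the saddle point the sum of the three oxygen-boron-oxygen angles at B6 comes to 342°; it is 329° in the first minimum and 360° in the second minimum. What does O3 do meanwhile? Pd1-O3 goes from 2.18 Å in the first minimum to 2.23 Å in the transition state. Does the aryl group that stays on the metal take part? Pd1-C5 runs from 1.97 Å in the first minimum to 1.98 Å at the transition state and to 1.99 Å in the second minimum. How are the groups set around the metal? Around Pd1, C2 faces P4 and O3 faces C5 at the transition state. The angle P4-Pd1-C2 goes from 176° in the transition state to 177° in the second minimum. No further arrangement of the groups round palladium was computed. How does the moving ring tip between metal and boron? The angle Pd1-C2-B6 runs from 85° in the first minimum to 77° at the saddle. The potential approximates ωB97M-V/def2-TZVPD.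

What does the step cost you? Gas-phase electronic energy is meant, measured from the starting form, unless noted. You climb a 10.4 kcal/mol barrier in electronic energy. The barrier belongs to one starting conformer. The step also carries a free energy barrier of 9.2 kcal/mol at 298 K (low modes treated after Grimme) and a return barrier of 14.6 kcal/mol in electronic energy. The second minimum sits 4.2 kcal/mol below the first in electronic energy. In free energy at 298 K, the end minus the start is -5.7 kcal/mol.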